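`CC(C)/[CH:7]=[S+:8]/[O-:2].C[C:1](c1ccco1)=[CH2:6]>>CC(C)[C@H:7]1[S:8][O:2][CH2:6][C@:1]1(C)c1ccco1`

`CC(C)/[CH:7]=[S+:8]/[O-:2].CC[C:1](C)=[CH2:6]>>CC[C@@:1]1(C)[C@H:7](C(C)C)[S:8][O:2][CH2:6]1`

The two reactions shown share their class: either one, taken from left to right as drawn, is a 1,3-dipolar cycloaddition of a sulfine (a thiocarbonyl oxide) to an alkene.

In both reactions the left-hand side holds the same sulfine, whose carbon C7 carries an isopropyl group and a hydrogen and is double-bonded to S8; S8 bears a formal positive charge and the terminal oxygen O2 a formal negative one. Beside it stands an alkene in which C6 is a methylene end and C1 carries a methyl group and a second group. The right-hand side is a single neutral molecule, a saturated ring of five atoms running C7, S8, O2, C6, C1 and back to C7. Two bonds are new on that side: C7-C1 and O2-C6. C7-S8 drops to a single bond, and C1-C6 drops to a single bond. The formal charges on S8 and O2 are gone. The one group changed is the second group on C1: the 2-furyl member has a 2-furyl group there, attached through a ring carbon, and the ethyl member has an ethyl group, attached through its methylene carbon. In each member that group sits directly on C1, an atom whose bonds change: on the left-hand side at an alkene carbon, on the right-hand side at a ring carbon bonded to C7 and C6.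

The reaction energies compared are electronic ones, from the single level B3LYP-D3(BJ)/def2-SVP; reaction energies are ranked with their signs, the more negative being the lower, and not ranked at 1.0 kcal/mol or less apart; for both members the reaction energy is taken between the separate, relaxed molecules of the two sides, right-hand side less left-hand side; structures are not part of the comparison: reactants and products are the gas-phase ones in both media.

The reaction energies in the gas phase are -37.3 kcal/mol (the 2-furyl member) and -39.7 kcal/mol (the ethyl member); the difference comes to 2.4 kcal/mol, and the lower value belongs to the ethyl member.

In a conductor-like polarizable continuum model of toluene the 2-furyl member shows a reaction energy of -35.4 kcal/mol, the ethyl member one of -38.3 kcal/mol; the ethyl member's reaction energy is the lower of the two, by 2.9 kcal/mol.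

The ethyl member's reaction energy less the 2-furyl member's equals the energy of an exchange on paper, in which the ethyl member's reaction runs forwards and the 2-furyl member's backwards.

The 2-furyl member's reaction energy shifts by +1.9 kcal/mol between the gas phase and the conductor-like model of toluene; the ethyl member's shifts by +1.4 kcal/mol; with its sign, the difference is -2.4 kcal/mol before and -2.9 kcal/mol after the change, 0.5 kcal/mol apart.

From 376 reactions of this class 480 pairs were formed and counted: the median shift of a reaction energy is 1.8 kcal/mol in size, the median change of a difference 0.3 kcal/mol; eight in ten differences change by 0.5 kcal/mol or less; a lower member is named in the gas phase in 374 pairs; in the conductor-like model of toluene that member stays lower in 364, gives way in none, and the call is too close in 10; this pair is part of that count.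

On a further pair from this class, no correction is applied: the difference in the gas phase is taken over in the conductor-like model of toluene, and eight times out of ten that misses by 0.5 kcal/mol or less; in 364 of the 374 ranked pairs the lower member stays the same; the 0.3 kcal/mol of a difference compares with 1.8 kcal/mol for a reaction energy on its own: at least double; the counts compare one setting with the other and give no verdict on the continuum model.

In this pair the difference changes by 0.5 kcal/mol, within the rule's 0.5 kcal/mol; the ranking is the same both times: the ethyl member lies lower in the gas phase and in the conductor-like model of toluene.

How often such an estimate holds was counted on some computed cases of the class; for further cases it may hold less often.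

Oxidised sulfur needs a larger basis than def2-SVP. With the geometries unchanged, a better level, ωB97M-V/def2-TZVP, gives gas-phase reaction energies of -30.1 kcal/mol for the 2-furyl member and -31.5 kcal/mol for the ethyl member.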